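Read off the drawing, the case is `CO[c:2]1[cH:5][cH:1]o[cH:9]1.c1coc([CH:3]=[O:6])n1>>CO[C:2]1=[CH:5][C@H:1]2O[C@@H:9]1[O:6][C@H:3]2c1ncco1`. A methoxy group sits on C2 of the five-membered ring, and C2 is bonded to C9 and C5. C9 and C1 are the two ring carbons bonded to the ring oxygen, so C9 stands next to the methoxy-bearing carbon while C5 lies between that carbon and C1. On the other partner, C3 is the aldehyde carbon: it carries one hydrogen, the double bond to O6 and a second five-membered ring holding a nitrogen and an oxygen. Two bonds form, C1-C3 and C9-O6. C3-O6 drops to a single bond, as do C1-C5 and C2-C9, while C5-C2 rises to a double bond. As drawn, from left to right, this step is a hetero-Diels-Alder reaction of a diene with a heterodienophile. At the transition state the reacting atoms form a ring of six atoms, and the transition state is endo.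

How high should the climb be? The forecaster judged the methoxy-bearing ring to be electron-rich and the aldehyde to be moderately activated by its ring. Both features should ease the approach of the partners. The forecaster reasoned that the diene must give up the stabilisation of its ring, and it thought carbonyl groups sluggish dienophiles without acid activation. Those two costs would push the barrier up. The forecaster reasoned that trading two pi bonds for two sigma bonds should release energy. One of the new bonds should be a strong carbon-oxygen bond. The forecaster argued that the lost ring stabilisation and the bridged bicycle would take back much of that gain. The forecaster expected a downhill step overall.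

Unless something else is named, an energy here is an electronic energy at ωB97M-V/def2-TZVP on geometries from B3LYP-D3(BJ)/def2-SVP in the gas phase and a barrier is counted from the separated molecules. For this saddle point the calculation finds a barrier of 19.7 kcal/mol in electronic energy above the separated molecules at ωB97M-V/def2-TZVP//B3LYP-D3(BJ)/def2-SVP in the gas phase. The blind forecast of 23.0 kcal/mol for the barrier in electronic energy above the separated molecules at ωB97M-V/def2-TZVP//B3LYP-D3(BJ)/def2-SVP in the gas phase came out 3.3 kcal/mol too high.

The separated molecules are one starting point, and the complex of the two partners is another. The saddle point then shows a barrier of 21.1 kcal/mol in electronic energy above the complex of the two partners at ωB97M-V/def2-TZVP//B3LYP-D3(BJ)/def2-SVP in the gas phase. The geometry's own level offers the same comparison of the two zeros. Counted from the complex of the two partners the barrier in electronic energy at B3LYP-D3(BJ)/def2-SVP in the gas phase is 4.5 kcal/mol higher than counted from the separated molecules. The depth of the complex is no sharp number here: in a double-zeta basis close partners borrow each other's basis functions, and that lowers both the complex and the transition state by a few kcal/mol against the separated molecules.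

Now the level of theory. With the saddle point and the minima on both sides kept as optimised at B3LYP-D3(BJ)/def2-SVP, the barrier in electronic energy above the separated molecules in the gas phase comes to 18.5 kcal/mol at B3LYP-D3(BJ)/def2-SVP, 22.3 kcal/mol at B3LYP-D3(BJ)/def2-TZVP, 19.4 kcal/mol at M06-2X/6-311+G(d,p) and 19.7 kcal/mol at ωB97M-V/def2-TZVP. Two shifts come with it. Set against B3LYP-D3(BJ)/def2-SVP, B3LYP-D3(BJ)/def2-TZVP//B3LYP-D3(BJ)/def2-SVP raises the barrier, counted from the separated molecules, by 3.8 kcal/mol; both barriers are in electronic energy in the gas phase. Set against B3LYP-D3(BJ)/def2-SVP, M06-2X/6-311+G(d,p)//B3LYP-D3(BJ)/def2-SVP moves the barrier, counted from the separated molecules, by 0.9 kcal/mol: the two values count as about the same; both barriers are in electronic energy in the gas phase.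

Where does the step lead? The path closes with a -2.7 kcal/mol reaction energy in electronic energy between the minima at the two ends of the path at ωB97M-V/def2-TZVP//B3LYP-D3(BJ)/def2-SVP in the gas phase. The geometry's level has a 5.8 kcal/mol reaction energy in electronic energy between the minima at the two ends of the path at B3LYP-D3(BJ)/def2-SVP in the gas phase. The two sides show a -4.1 kcal/mol reaction energy in electronic energy between the separate, relaxed molecules of the two sides at ωB97M-V/def2-TZVP//B3LYP-D3(BJ)/def2-SVP in the gas phase. The blind forecast of -9.0 kcal/mol for the reaction energy in electronic energy between the separate, relaxed molecules of the two sides at ωB97M-V/def2-TZVP//B3LYP-D3(BJ)/def2-SVP in the gas phase came out 4.9 kcal/mol too low.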